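`c1cc[n:9]cc1.CC[CH:7](CC)[Cl:6]`

C7 in `CC[CH:7](CC)[Cl:6]` carries Cl6, one hydrogen and two ethyl groups. N9 in `c1cc[n:9]cc1` is a ring nitrogen with no group on it. The step as drawn is `c1cc[n:9]cc1.CC[CH:7](CC)[Cl:6]>>CC[CH:7](CC)[n+:9]1ccccc1.[Cl-:6]`. Two neutral molecules stand on the left; on the right stand a cation with its positive charge on N9 and a chloride anion. The bond N9-C7 forms and the bond C7-Cl6 breaks.

The step drawn here, read from left to right, is a Menshutkin-type alkylation of an azine at nitrogen by an alkyl halide.

How high should the barrier be? The forecaster reasoned that the nitrogen must come in from the back, between the two ethyl chains on C7. It expected those chains to have to rotate to make room. The forecaster judged chloride to be only a moderate leaving group. It thought the ring nitrogen no strong nucleophile. Each of these should push the barrier up.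

Which way should the whole step go? The forecaster thought that the medium would stabilise both ions. It expected the trade of a carbon-chlorine covalent bond for a dative-like carbon-nitrogen bond in a cation to leave the step uphill.

What does the calculation say about the barrier? For the numbers from here on, barriers are counted from the separated molecules; unless something else is named they are given in electronic energy, in a conductor-like polarizable continuum model of acetonitrile, at ωB97M-V/def2-TZVP//B3LYP-D3(BJ)/ma-def2-SVP (with p functions on hydrogen); the geometries were optimised in that medium too. The calculation gives the step an 18.3 kcal/mol barrier in electronic energy above the separated molecules at ωB97M-V/def2-TZVP//B3LYP-D3(BJ)/ma-def2-SVP (with p functions on hydrogen) in a conductor-like polarizable continuum model of acetonitrile. The blind forecast of 29.0 kcal/mol for the barrier in electronic energy above the separated molecules at ωB97M-V/def2-TZVP//B3LYP-D3(BJ)/ma-def2-SVP (with p functions on hydrogen) in a conductor-like polarizable continuum model of acetonitrile lies 10.7 kcal/mol over the calculated value.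

Does the number stay put when the kind of energy is changed? Zero-point energy is the vibrational energy that a molecule keeps even at absolute zero. With that term included, the step has an 18.1 kcal/mol barrier in electronic energy with zero-point energy above the separated molecules at ωB97M-V/def2-TZVP//B3LYP-D3(BJ)/ma-def2-SVP (with p functions on hydrogen) in a conductor-like polarizable continuum model of acetonitrile. Enthalpy comes next, with an 18.6 kcal/mol barrier in enthalpy above the separated molecules at ωB97M-V/def2-TZVP//B3LYP-D3(BJ)/ma-def2-SVP (with p functions on hydrogen) in a conductor-like polarizable continuum model of acetonitrile. The free energy brings a 28.7 kcal/mol barrier in free energy (harmonic, 1 atm) above the separated molecules at ωB97M-V/def2-TZVP//B3LYP-D3(BJ)/ma-def2-SVP (with p functions on hydrogen) in a conductor-like polarizable continuum model of acetonitrile. A separate treatment of the low modes yields a 30.0 kcal/mol barrier in free energy (low modes after Grimme, 1 atm) above the separated molecules at ωB97M-V/def2-TZVP//B3LYP-D3(BJ)/ma-def2-SVP (with p functions on hydrogen) in a conductor-like polarizable continuum model of acetonitrile. The standard state is the last thing on this road, and its change brings a 26.8 kcal/mol barrier in free energy (harmonic, 1 M) above the separated molecules at ωB97M-V/def2-TZVP//B3LYP-D3(BJ)/ma-def2-SVP (with p functions on hydrogen) in a conductor-like polarizable continuum model of acetonitrile. Its counterpart with the low modes treated apart is a 28.1 kcal/mol barrier in free energy (low modes after Grimme, 1 M) above the separated molecules at ωB97M-V/def2-TZVP//B3LYP-D3(BJ)/ma-def2-SVP (with p functions on hydrogen) in a conductor-like polarizable continuum model of acetonitrile.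

From where is the barrier counted? Every number so far starts from the separated molecules. The two partners also form a complex at the reactant end of the path, and that minimum is a starting point of its own. The calculation then has a 22.4 kcal/mol barrier in electronic energy above the complex of the two partners at ωB97M-V/def2-TZVP//B3LYP-D3(BJ)/ma-def2-SVP (with p functions on hydrogen) in a conductor-like polarizable continuum model of acetonitrile. Enthalpy gives a 21.4 kcal/mol barrier in enthalpy above the complex of the two partners at ωB97M-V/def2-TZVP//B3LYP-D3(BJ)/ma-def2-SVP (with p functions on hydrogen) in a conductor-like polarizable continuum model of acetonitrile. The free energy gives a 23.8 kcal/mol barrier in free energy (harmonic, 1 atm) above the complex of the two partners at ωB97M-V/def2-TZVP//B3LYP-D3(BJ)/ma-def2-SVP (with p functions on hydrogen) in a conductor-like polarizable continuum model of acetonitrile. The low modes, treated apart, give a 22.4 kcal/mol barrier in free energy (low modes after Grimme, 1 atm) above the complex of the two partners at ωB97M-V/def2-TZVP//B3LYP-D3(BJ)/ma-def2-SVP (with p functions on hydrogen) in a conductor-like polarizable continuum model of acetonitrile.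

Where does the step lead?

The path has a -15.6 kcal/mol reaction energy in electronic energy between the minima at the two ends of the path at ωB97M-V/def2-TZVP//B3LYP-D3(BJ)/ma-def2-SVP (with p functions on hydrogen) in a conductor-like polarizable continuum model of acetonitrile. The path also shows a -23.2 kcal/mol reaction energy in electronic energy between the minima at the two ends of the path at B3LYP-D3(BJ)/ma-def2-SVP (with p functions on hydrogen) in a conductor-like polarizable continuum model of acetonitrile. The two sides show a -12.5 kcal/mol reaction energy in electronic energy between the separate, relaxed molecules of the two sides at ωB97M-V/def2-TZVP//B3LYP-D3(BJ)/ma-def2-SVP (with p functions on hydrogen) in a conductor-like polarizable continuum model of acetonitrile. The blind forecast of 5.0 kcal/mol for the reaction energy in electronic energy between the separate, relaxed molecules of the two sides at ωB97M-V/def2-TZVP//B3LYP-D3(BJ)/ma-def2-SVP (with p functions on hydrogen) in a conductor-like polarizable continuum model of acetonitrile lies 17.5 kcal/mol over the calculated value.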